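Student: What does the pyridone actually do to this substrate?

Tutor: At the saddle point of this step, how long are the bonds that change, and what is left of each one? Let us look at the drawing together: `c1ccccc1O[C@@:9](OC(C)(C)C)([NH2+:3][C@@]1(C)c2ccc(=O)n(c2CCC1)C)[O-:2].[nH:6]1[c:7](cccc1)=[O:5]>>O(C(C)(C)C)[C@@:9]([OH:2])([NH:3][C@@]1(C)c2ccc(n(c2CCC1)C)=O)Oc1ccccc1.[c:7]1(cccc[n:6]1)[OH:5]`

Read the left side with care. In the substrate, N3 sits on a ring carbon that also bears a methyl group, and N3 carries H3 and a positive formal charge. Its neighbour C9 bears a phenoxy group, a tert-butoxy group and O2, which carries a negative formal charge. In the pyridone, a six-membered ring, N6 bears H6, and C7 next to it is drawn with a double bond to O5. On the right side both formal charges are gone: O2 bears the former H6, O5 bears the former H3, and N6 is bare. In kind, the step is a proton relay via 2-pyridone that turns a zwitterionic tetrahedral adduct into the neutral one.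

Two bonds form, O2-H6 and H3-O5, and two break, N3-H3 and N6-H6. O5-C7 turns into a single bond. Each hydrogen has an old partner and a new one: H3 leaves N3 for O5, and H6 leaves N6 for O2. So where does each hydrogen stand at the saddle point: nearer its old partner or its new one?

For scale, the reactant side has N3-H3 at 1.04 Å at the reactant end and N6-H6 measuring 1.04 Å at the path's reactant end. The product side has O2-H6 measuring 1.00 Å at the end of the path and H3-O5 measuring 0.99 Å at the path's product end. The optimised saddle point shows O2-H6 at 1.09 Å and H3-O5 at 1.40 Å and N3-H3 at 1.15 Å and N6-H6 at 1.45 Å in the transition structure.

Lengths are one measure, and bond orders are another. A word on terms: the Wiberg bond orders come from GFN2-xTB. Around H6, the saddle point shows an O2-H6 bond order of 0.60 in the transition state and an N6-H6 bond order of 0.26. Around H3, it shows an N3-H3 bond order of 0.62 and an H3-O5 bond order of 0.26.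

C9 and C7 are the carbons bonded to those two oxygens. What do their bonds to oxygen look like in this same structure? The computation yields a C9-O2 bond order of 1.10 and an O5-C7 bond order of 1.33.

Now, how high is the saddle point, and where does the step finish? For the energies, the scale is gas-phase free energy (low modes after Grimme, 298 K, 1 atm), from the path's first minimum, unless noted; in that minimum the molecules form one complex. OrbMol v2 (a neural network potential) produced energies and geometries. This relay comes with a barrier of 4.9 kcal/mol. For the balance of the step, the computed value is a reaction energy of 0.8 kcal/mol, from one end of the path to the other, with the products together as one complex. The barrier rests on a single starting conformer. The potential imitates ωB97M-V with def2-TZVPD. A correction fitted to DFT on like steps lowered the energy of the saddle point by three tenths of a kcal/mol.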